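On the left of `C/[CH:8]=[C:6](\C)C[C:4](=O)[OH:7]>>C[C@@H:8]([OH:7])[C@@:6]1(C)C[C:4]1=O`, a methyl group sits on each alkene carbon, C6 and C8, and a methylene group joins C6 to the carboxyl carbon C4. The bonds that change in this step: a carbon-carbon bond forms, a carbon-oxygen bond forms, a carbon-oxygen bond breaks and a carbon-carbon double bond becomes a single bond; the members of its class, steps that start from one molecule, drawn from a public data set and recomputed here, share this pattern. The class takes in which changing bonds share an atom and leaves out all else in a structure; in size the members go up to 10 non-hydrogen atoms.

The starting molecule is an open-chain unsaturated carboxylic acid. C8 carries a single hydrogen beside its methyl group, C6 carries no hydrogen, and C4 carries the carbonyl oxygen and the hydroxyl oxygen O7. The four atoms C4, C6, C8 and O7 are the ones whose bonds change. C4-O7 breaks and C8-O7 forms, which takes the hydroxyl group off the acid carbon and places it on the alkene carbon at the methyl end. C4-C6 forms, and this new bond closes a ring through the methylene group. C6-C8 drops to a single bond.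

The product is a cyclopropanone: its new ring holds three carbons and a ketone group. C4 is now the ring's carbonyl carbon, with the acid function gone. C6 is a ring carbon bonded to four carbons, one of them the methyl group and one of them C8. C8 stands outside the ring as an alcohol carbon bearing O7, and both C6 and C8 are drawn as stereocentres.

Barriers from the minimum at the reactant end of the path, in electronic energy, in the gas phase, on geometries optimised at B3LYP-D3(BJ)/def2-SVP. The barrier of this step: 85.3 kcal/mol at M06-2X/def2-TZVP; 83.6 kcal/mol at ωB97M-V/def2-TZVP; the move, -1.7 kcal/mol. Over 125 steps of the class, computed alike, that change has a median of -2.7 kcal/mol; its middle eight tenths run from -3.8 kcal/mol to -1.8 kcal/mol: this step lies over the upper end of that span. Take the barrier at M06-2X/def2-TZVP of a next step computed alike and add the median of its class; the barrier at ωB97M-V/def2-TZVP should lie within 1.1 kcal/mol of that: of the steps counted, eight of ten or more bear that out. Taken as it is, this step's barrier at M06-2X/def2-TZVP misses the one at ωB97M-V/def2-TZVP by 1.7 kcal/mol; adding the median gives 82.6 kcal/mol and leaves 1.0 kcal/mol: within the allowance; the allowance is the longer of the span's two sides from the median, so a step beyond the end nearer the median can still lie within the allowance. This step is itself among the 125 steps counted.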